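Look at what sits on the atoms that react in `CO[C:6]1=[C:3](C2CCC2)[CH2:8][S:9](=O)(=O)[CH2:2]1>>CO[C:6]([C:3](C1CCC1)=[CH2:8])=[CH2:2].O=[S:9]=O`. C6 carries the methoxy group, C3 carries the cyclobutyl group, and these two carbons share the double bond. C8 and C2 are methylene groups, and each is bonded to S9, the sulfur with its two oxygens. The ring as drawn has five atoms: C6, C3, C8, S9 and C2.

As drawn, from left to right, this step is a cheletropic loss of sulfur dioxide from a 3-sulfolene to a diene.

What has to change? C8-S9 breaks, and C2-S9 breaks. C8-C3 rises to a double bond, C6-C2 rises to a double bond, and C3-C6 drops to a single bond. S9 leaves with its two oxygens as sulfur dioxide.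

You have one saddle point here. It was optimised at B3LYP-D3(BJ)/def2-SVP in gas phase, and the minima on both sides were too. Every other level you meet today is a single point on those structures. How high is the barrier at the level of the optimisation? And what do the other levels give for this same saddle point?

What follows is electronic energy at B3LYP-D3(BJ)/def2-SVP in the gas phase wherever nothing else is named, with each barrier counted from the reactant at its lowest located minimum. For this step the calculation gives a 17.6 kcal/mol barrier in electronic energy above the reactant at its lowest located minimum at B3LYP-D3(BJ)/def2-SVP in the gas phase.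

Now take the other levels, one functional after another. You begin with a 24.4 kcal/mol barrier in electronic energy above the reactant at its lowest located minimum at PBE0-D3(BJ)/def2-SVP//B3LYP-D3(BJ)/def2-SVP in the gas phase. The same functional with its other basis set gives a 30.6 kcal/mol barrier in electronic energy above the reactant at its lowest located minimum at PBE0-D3(BJ)/def2-TZVP//B3LYP-D3(BJ)/def2-SVP in the gas phase. The next functional brings a 26.0 kcal/mol barrier in electronic energy above the reactant at its lowest located minimum at ωB97X-D/def2-SVP//B3LYP-D3(BJ)/def2-SVP in the gas phase. Its other basis set brings a 27.3 kcal/mol barrier in electronic energy above the reactant at its lowest located minimum at ωB97X-D/6-311+G(d,p)//B3LYP-D3(BJ)/def2-SVP in the gas phase. Then comes a 25.8 kcal/mol barrier in electronic energy above the reactant at its lowest located minimum at M06-2X/6-311+G(d,p)//B3LYP-D3(BJ)/def2-SVP in the gas phase.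

What about the products against the reactant? You start from a reaction energy of 5.6 kcal/mol in electronic energy between the separate, relaxed molecules of the two sides at B3LYP-D3(BJ)/def2-SVP in the gas phase. In the same order of levels come a reaction energy of 17.2 kcal/mol in electronic energy between the separate, relaxed molecules of the two sides at PBE0-D3(BJ)/def2-SVP//B3LYP-D3(BJ)/def2-SVP in the gas phase and a reaction energy of 23.3 kcal/mol in electronic energy between the separate, relaxed molecules of the two sides at PBE0-D3(BJ)/def2-TZVP//B3LYP-D3(BJ)/def2-SVP in the gas phase. The next functional has a reaction energy of 10.0 kcal/mol in electronic energy between the separate, relaxed molecules of the two sides at ωB97X-D/def2-SVP//B3LYP-D3(BJ)/def2-SVP in the gas phase and a reaction energy of 10.2 kcal/mol in electronic energy between the separate, relaxed molecules of the two sides at ωB97X-D/6-311+G(d,p)//B3LYP-D3(BJ)/def2-SVP in the gas phase. The list closes with a reaction energy of 10.2 kcal/mol in electronic energy between the separate, relaxed molecules of the two sides at M06-2X/6-311+G(d,p)//B3LYP-D3(BJ)/def2-SVP in the gas phase.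

Now return to the barrier and count each level against the level of the optimisation, in the same order. To begin, set against B3LYP-D3(BJ)/def2-SVP, PBE0-D3(BJ)/def2-SVP//B3LYP-D3(BJ)/def2-SVP raises the barrier, counted from the reactant at its lowest located minimum, by 6.8 kcal/mol, both in electronic energy in the gas phase. For the same functional with its other basis set, set against B3LYP-D3(BJ)/def2-SVP, PBE0-D3(BJ)/def2-TZVP//B3LYP-D3(BJ)/def2-SVP raises the barrier, counted from the reactant at its lowest located minimum, by 13.0 kcal/mol, both in electronic energy in the gas phase. Turning to the next functional, set against B3LYP-D3(BJ)/def2-SVP, ωB97X-D/def2-SVP//B3LYP-D3(BJ)/def2-SVP raises the barrier, counted from the reactant at its lowest located minimum, by 8.4 kcal/mol, both in electronic energy in the gas phase. With its other basis set, set against B3LYP-D3(BJ)/def2-SVP, ωB97X-D/6-311+G(d,p)//B3LYP-D3(BJ)/def2-SVP raises the barrier, counted from the reactant at its lowest located minimum, by 9.6 kcal/mol, both in electronic energy in the gas phase. And at the end of the list, set against B3LYP-D3(BJ)/def2-SVP, M06-2X/6-311+G(d,p)//B3LYP-D3(BJ)/def2-SVP raises the barrier, counted from the reactant at its lowest located minimum, by 8.2 kcal/mol, both in electronic energy in the gas phase.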